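`c1cc(C[S:6][O:7][CH2:8][C:4]#[CH:3])ccn1`

Look at the structures, and start with the atoms around the reacting centre. Sulfur S6 carries a methylene group that leads to a pyridine ring, joined at the carbon opposite the ring nitrogen, and S6 is also singly bonded to oxygen O7. O7 carries the methylene carbon C8, and C8 is attached to an alkyne: C4 triple-bonded to C3, with one hydrogen on the end carbon C3. Here is the reaction as drawn: `c1cc(C[S:6][O:7][CH2:8][C:4]#[CH:3])ccn1>>c1cc(C[S@@:6]([CH:3]=[C:4]=[CH2:8])=[O:7])ccn1`. As drawn, from left to right, this step is a [2,3]-sigmatropic rearrangement of a propargylic sulfenate to an allenyl sulfoxide.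

Which bonds change, then? Take the new bond: C3-S6 forms, joining the end of the alkyne to sulfur. What is lost? C8-O7 breaks, so C8 parts from oxygen, and O7 remains on S6 alone. Three further bonds change their order. C4-C8 rises to a double bond, O7-S6 rises to a double bond, and C3-C4 drops to a double bond. How many atoms take part? Five: S6, O7, C8, C4 and C3, and at the saddle point these reacting atoms form a ring of five atoms. The pyridine ring and the methylene group that links it to S6 are the same on both sides as drawn. What is new in the product, `[CH2:8]=[C:4]=[CH:3][S@@:6](=[O:7])Cc1ccncc1`? S6 now bears a double bond to O7 and a single bond to C3, the end of a chain of three carbons with two adjacent double bonds, and C8 is the methylene group at the far end of that chain. S6 is drawn with a defined configuration.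

On geometries from B3LYP-D3(BJ)/def2-SVP throughout: electronic energies in the gas phase, with barriers from the reactant at its lowest located minimum. At B3LYP-D3(BJ)/def2-SVP this step's barrier is 21.7 kcal/mol, at ωB97M-V/def2-TZVP 23.9 kcal/mol: a move by +2.2 kcal/mol. Over 42 steps of the class, computed alike, that change has a median of +1.7 kcal/mol; its middle eight tenths run from +0.2 kcal/mol to +3.6 kcal/mol: this step lies inside that span. A next step of this class computed alike: its barrier at B3LYP-D3(BJ)/def2-SVP plus the class's median, give or take 1.9 kcal/mol, is what to expect at ωB97M-V/def2-TZVP: it held in eight of ten or more of these steps. On this step itself 21.7 kcal/mol with the median added gives 23.4 kcal/mol, 0.5 kcal/mol from the 23.9 kcal/mol at ωB97M-V/def2-TZVP: within that allowance; without the median added the miss is 2.2 kcal/mol; this step is itself among the 42 steps counted.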